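Let me set the reaction down as drawn: `O=[N+]([O-])c1cccc([C@@H:8]2[CH2:2][CH:1]=[N:4]2)c1>>O=[N+]([O-])c1cccc(/[CH:8]=[N:4]\[CH:1]=[CH2:2])c1`. C2-C8 has to break. C2-C1 rises to a double bond. N4-C8 rises to a double bond. C1-N4 drops to a single bond. That makes one bond that breaks and three whose order changes, and I have no new bond to make.

As drawn, from left to right, this step is a four-electron ring opening of a 1-azetine.

I read the reactant slowly. It has a four-membered ring with one nitrogen in it. The ring runs C8, C2, C1, N4 and back to C8. C8 carries a hydrogen and the aryl ring, so it is the stereocentre. C2 is a methylene. C1 carries one hydrogen and is double-bonded to N4. The aryl ring has a nitro group meta to the position of C8.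

Now the product. It is an open chain. The aryl ring sits on C8, C8 is double-bonded to N4, N4 is singly bonded to C1, and C1 is double-bonded to the methylene end C2. C8 is no stereocentre in the product. The nitro group and the aryl ring carry no changing bond. So every change sits among C8, C2, C1 and N4.

That settles the bonds. Numbers come next, and I fix their footing: the level is B3LYP-D3(BJ)/def2-SVP in the gas phase and the energies are given in electronic energy, unless something else is named; a barrier is counted from the minimum at the reactant end of the path. For how far a bond has changed, the bond orders are of Wiberg's kind, in the IAO basis.

C2-C8 is the one bond that breaks. I watch it along the path. At 1% of the stretch of the path in which the bonds change the electronic energy at B3LYP-D3(BJ)/def2-SVP in the gas phase is 10.3 kcal/mol above the minimum at the reactant end of the path, with C2-C8 at 1.75 Å (bond order 0.91).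

How high is the top of the climb? The calculation gives a 34.5 kcal/mol barrier in electronic energy above the minimum at the reactant end of the path at B3LYP-D3(BJ)/def2-SVP in the gas phase. Next to it I set a 39.1 kcal/mol barrier in electronic energy above the minimum at the reactant end of the path at ωB97M-V/def2-TZVP//B3LYP-D3(BJ)/def2-SVP in the gas phase.

Where does the transition state lie? The transition state lies at 42% of the stretch of the path in which the bonds change.

How far have the bond changes come at that saddle point? Judged by how far the bond changes have come, the transition state is central.

And where on the stretch is C2-C8 half changed? C2-C8 is half changed at 44% of the stretch of the path in which the bonds change.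

I read C2-C8 at the saddle point. At 42% of the stretch of the path in which the bonds change the electronic energy at B3LYP-D3(BJ)/def2-SVP in the gas phase is 34.5 kcal/mol above the minimum at the reactant end of the path, with C2-C8 at 2.16 Å (bond order 0.53).

At 42% of that stretch the path is not yet at its end: the energy there lies 41.4 kcal/mol above the minimum at the product end of the path. For the whole step the calculation gives a reaction energy in electronic energy between the minima at the two ends of the path at B3LYP-D3(BJ)/def2-SVP in the gas phase that comes to -6.9 kcal/mol.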